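`CC(C)C[C:7]1=[CH:3][C:6](=[O:2])[C:9](=[O:1])[O:4]1>>CC(C)C[C:7]([CH:3]=[C:6]=[O:2])=[O:4].[C-:9]#[O+:1]`

`FC(F)[C:7]1=[CH:3][C:6](=[O:2])[C:9](=[O:1])[O:4]1>>FC(F)[C:7]([CH:3]=[C:6]=[O:2])=[O:4].[C-:9]#[O+:1]`

Read from left to right, both reactions drawn here are of one class: each is a loss of carbon monoxide from a furan-2,3-dione to an alpha-oxoketene.

Same core in both the isobutyl member and the difluoromethyl member: a five-membered ring of four carbons and one oxygen, with two neighbouring ring carbonyl groups and one ring double bond. Round the ring: O4, C9 bearing O1, C6 bearing O2, C3 with its hydrogen, C7, and back to O4. The ring double bond is C3-C7. Two bonds break and none forms: O4-C9 and C9-C6, both in the ring. C9 leaves with O1 as carbon monoxide, a product of each reaction, and C9-O1 ends up as its triple bond. In the remaining fragment, O4-C7 rises to a double bond, C3-C7 drops to a single bond, and C6-C3 rises to a double bond. The ring is gone: the open chain has C7 as a ketone carbon carrying O4, then C3, then C6 as the ketene carbon carrying O2. The one change is the group on C7: isobutyl in the isobutyl member, difluoromethyl in the difluoromethyl member. C7 is in neither broken bond; it is bonded to O4, one end of O4-C9. The group stays on C7 in the open-chain product.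

Every barrier below is an electronic energy in the gas phase; the energies at both levels rest on the geometries optimised at B3LYP-D3(BJ)/def2-SVP; gaps of 1.0 kcal/mol or less are left uncalled; either member's barrier starts from the reactant at its lowest located minimum.

At B3LYP-D3(BJ)/def2-SVP, the isobutyl member has a barrier of 27.4 kcal/mol and the difluoromethyl member one of 23.9 kcal/mol; the gap is 3.5 kcal/mol, and the lower barrier is the difluoromethyl member's.

At B3LYP-D3(BJ)/def2-TZVP the barrier is 24.2 kcal/mol for the isobutyl member and 20.4 kcal/mol for the difluoromethyl member; the difluoromethyl member's is the lower by 3.8 kcal/mol.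

Between B3LYP-D3(BJ)/def2-SVP and B3LYP-D3(BJ)/def2-TZVP the two barriers move by -3.2 kcal/mol (the isobutyl member) and -3.5 kcal/mol (the difluoromethyl member): the gap (the difluoromethyl member's barrier less the isobutyl member's) goes from -3.5 kcal/mol to -3.8 kcal/mol and so moves by 0.3 kcal/mol.

Taking the counted pairs of the class together, 345 pairs of 238 reactions, barriers move by 3.4 kcal/mol in the median, gaps by 0.2 kcal/mol, each taken without its sign; in eight of ten pairs the gap moves by 0.7 kcal/mol at most; the order that is called at B3LYP-D3(BJ)/def2-SVP, in 196 pairs, stands at B3LYP-D3(BJ)/def2-TZVP in 179, is turned round in none and is too close to call in 17; the count takes in this pair too.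

Should a further pair of this class come up, the gap at B3LYP-D3(BJ)/def2-SVP carries over to B3LYP-D3(BJ)/def2-TZVP as it is, within 0.7 kcal/mol in eight cases of ten; a barrier by itself moves by 3.4 kcal/mol in the median, at least twice as far as a gap (0.2 kcal/mol); how true either level is lies outside these numbers.

Worked on this pair: a move of 0.3 kcal/mol, within the allowance of 0.7 kcal/mol; the difluoromethyl member has the lower barrier at B3LYP-D3(BJ)/def2-SVP and at B3LYP-D3(BJ)/def2-TZVP alike: the order holds.

How often such an estimate holds was counted on some computed cases of the class; for further cases it may hold less often.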